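What can be read off the drawings alone? The methyl member is `C[CH:2]([N:9]=O)[CH2:7][CH3:6]`, the hydrogen member `O=[N:9][CH2:2][CH2:7][CH3:6]`. In both, N9 of the nitroso group sits on C2, C2 is bonded to C7, and C7 carries the terminal methyl carbon C6. The products are an alkene, `[CH2:7]=[CH:2]C` or `[CH2:2]=[CH2:7]`, and `[CH3:6][N:9]=O`. Between reactant and product C2-N9 breaks, C7-C6 breaks, C6-N9 forms, and C2-C7 rises to a double bond. The four reacting atoms make a ring of four at the saddle point. The one change is the group on C2, methyl or hydrogen. It stands directly on an atom that gives up a bond, and on one end of the new double bond.

What would that group do to the barrier? The forecaster pictured C2-N9 as stretched well before C6-N9 is made, and it reasoned that C2 would then be short of electrons at the saddle point. The forecaster reasoned that a methyl group on C2 would steady such a centre by donation from its carbon-hydrogen bonds. It also expected the emerging double bond to profit from the extra substituent, and it thought that a product side of lower energy would pull the saddle point down. The methyl group was thought to stand outside the ring and to cost nothing. The methyl member was therefore expected to have the lower barrier, and the forecaster named a size for the gap as well.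

Before any energy one has to know what it means: barriers are counted from the reactant as the data set optimised it on its own; unless something else is named they are given in electronic energy, in the gas phase, at B3LYP-D3/TZVP. The energies are the RGD1 data set's own, at B3LYP-D3/TZVP; the set assigned each saddle point to its reaction with a trained classifier and reports no path followed from any of them at a DFT level; bond orders and charges are ours, at B3LYP-D3(BJ)/def2-SVP on the data set's geometries. With that fixed, the calculation gives the difference between the two: the barrier in electronic energy at B3LYP-D3/TZVP in the gas phase (above the reactant as the data set optimised it on its own) of the methyl member lies 1.6 kcal/mol below that of the hydrogen member. On the direction: the blind forecast that the methyl member would have the lower barrier holds: the barrier in electronic energy at B3LYP-D3/TZVP in the gas phase (above the reactant as the data set optimised it on its own) for the hydrogen member, 67.5 kcal/mol, is higher than that for the methyl member, 65.9 kcal/mol. On its size: the blind forecast of 3.0 kcal/mol for the gap by which the methyl member would lie below the other, both barriers taken in electronic energy at B3LYP-D3/TZVP in the gas phase (above the reactant as the data set optimised it on its own), came out 1.4 kcal/mol too large, which counts as a hit.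

Where do the two steps come out in energy? The calculation finds that the reaction energy in electronic energy at B3LYP-D3/TZVP in the gas phase (between the molecules of the two sides, each as the data set optimised it on its own) for the hydrogen member, 24.9 kcal/mol, and that for the methyl member, 24.1 kcal/mol, are about the same.

Now the saddle points, which need one more definition: bond orders are Wiberg bond orders in the IAO basis, at B3LYP-D3(BJ)/def2-SVP on the data set's geometries. The changed group stands on C2. The bond to ask about at once is C2-N9, set against the two others. In the methyl member C6-N9 is further along than C2-N9 at the transition state of the methyl member, and at the transition state of the methyl member, C7-C6 is further along than C2-N9. The same two questions go to the other one: C6-N9 is further along than C2-N9 at the transition state of the hydrogen member, and at the transition state of the hydrogen member, C2-N9 is less advanced than C7-C6. By these bond orders, the forecaster's guess that C2-N9 would run well ahead of C6-N9 does not hold in either member. As to position, the transition state is central in both members. What remains is to set the shares side by side, and the calculation finds that the two members are about the same in the mean share of their change in bond order that the three forming and breaking bonds have made, the share of its change in bond order that C6-N9 has made, the share of its change in bond order that C7-C6 has made, the share of its change in bond order that C2-N9 has made and the synchronicity, all at the transition state.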